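In `C=[C:4]1C[CH:8]=[C:2](C)[N:7]1C>>C=[C:4]1C[CH:8]1/[C:2](C)=[N:7]/C`, C4-C8 has to form and N7-C4 has to break. Steps of two public data sets, computed anew, with the same pattern of forming, breaking and order-changing bonds between the same elements make up its class. Both sides are neutral and share one molecular formula. The reactant holds a five-membered ring of four carbons and one nitrogen, and the sequence around it runs N7, C4, a ring methylene group, C8, C2 and back to N7. N7 bears a methyl group and is bonded to C4 and C2. C4 carries an exocyclic methylene group through a double bond, and its remaining ring neighbour is the ring methylene group, which links it to C8. C8 bears one hydrogen and stands in the ring double bond to C2. C2 bears a methyl group. C4 and C8 start as two ring atoms with the ring methylene group between them, and N7 stands between C4 and C2. In the same step, C4-C8 forms across the ring methylene group, N7-C4 breaks and opens the five-membered ring, C2-C8 drops to a single bond, and N7-C2 rises to a double bond. At the saddle point the reacting atoms C4, C8, C2 and N7 form a ring of four atoms. The product has a new three-membered carbocycle made up of C4, C8 and the ring methylene group, with the exocyclic methylene group still on C4. C8 now bears C2 as a substituent, and C2 is the carbon of an imine whose nitrogen, N7, carries its methyl group. Both barriers are electronic energies in the gas phase, counted from the minimum at the reactant end of the path, on geometries from B3LYP-D3(BJ)/def2-SVP. Between B3LYP/def2-SVP and B3LYP-D3(BJ)/def2-SVP this step's barrier moves by +1.1 kcal/mol: from 85.3 kcal/mol to 86.4 kcal/mol. The 196 steps of its class computed alike show -0.1 kcal/mol in the median for that change, eight of ten between -1.3 kcal/mol and +0.7 kcal/mol: this step lies over the upper end of that span. The class's median move, -0.1 kcal/mol, is small: what counts on a next step of this class computed alike is the allowance: the barrier at B3LYP/def2-SVP with the median added came within 1.2 kcal/mol of the barrier at B3LYP-D3(BJ)/def2-SVP in eight of ten or more of these steps. On this step itself 85.3 kcal/mol with the median added gives 85.2 kcal/mol, 1.2 kcal/mol from the 86.4 kcal/mol at B3LYP-D3(BJ)/def2-SVP: within that allowance; that allowance is the span's longer side: a step can lie beyond the nearer end of the span and within the allowance; with nothing added the two barriers lie 1.1 kcal/mol apart; this step is itself among the 196 steps counted.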